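Which bonds have to be made and broken in `N#CC[C:3]#[N+:2][S-:8].C/[N:7]=[CH:4]/CCC#N>>C[N:7]1[C:3](CC#N)=[N:2][S:8][C@@H:4]1CCC#N`?

Two bonds have to be made, C3-N7 and S8-C4, and no bond of the drawing is broken outright. As drawn, from left to right, this step is a 1,3-dipolar cycloaddition of a nitrile sulfide to an imine.

On the left stands the nitrile sulfide `N#CC[C:3]#[N+:2][S-:8]`, with C3 triple-bonded to N2, a positive formal charge on N2 and a negative formal charge on S8. A cyanomethyl group sits on C3. Beside it stands the imine `C/[N:7]=[CH:4]/CCC#N`, with a double bond between N7 and C4. A methyl group sits on N7, and C4 carries one hydrogen and a two-carbon chain that ends in a cyano group. The drawing places the methyl group and that chain on opposite sides of the double bond.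

On the right stands one molecule, `C[N:7]1[C:3](CC#N)=[N:2][S:8][C@@H:4]1CCC#N`, and it carries no formal charges. Its five-membered ring takes three atoms from the nitrile sulfide, C3, N2 and S8, and two from the imine, N7 and C4. In this ring N7-C4 drops to a single bond, and C3-N2 is drawn as a double bond where the left side has a triple bond. C4 is drawn as a stereocentre with one defined configuration.

Both reaction energies are differences between the separate, relaxed molecules of the two sides, product side less reactant side; geometries, harmonic frequencies and energies are all computed at B3LYP-D3(BJ)/def2-SVP in the gas phase; in this class two molecules become one. The correction of this step is +3.9 kcal/mol: its reaction energy is -48.0 kcal/mol in electronic energy and -44.1 kcal/mol with zero-point energy. The correction is a change in zero-point energy, the energy that every vibration keeps even at absolute zero: where two molecules join, part of their translation and rotation turns into new vibrations, which add to the product side's zero-point energy. Over all 22,029 computed steps in which two molecules become one, whatever their class, none larger than 28 non-hydrogen atoms, around a median of +4.5 kcal/mol, four in five of the corrections lie from +3.4 kcal/mol to +5.6 kcal/mol; for a step whose class is not counted, that gives: electronic reaction energy plus 4.5 kcal/mol, margin 1.1 kcal/mol. That margin comes from the classes counted, most of them cycloadditions, and holds less often outside them. Narrowed to this class (69 counted steps) the median correction is +3.9 kcal/mol and four in five fall between +3.4 kcal/mol and +4.7 kcal/mol; the step told here stands inside that range. The finer rule puts the reaction energy with zero-point energy of a further step of the class at its electronic reaction energy plus 3.9 kcal/mol, margin 0.8 kcal/mol, as far as that range reaches from the median; both margins are on the correction between the two kinds of energy, neither on the level's own error. This step by the coarser rule: -43.5 kcal/mol, against -44.1 kcal/mol from the calculation, a gap of 0.6 kcal/mol, inside that rule's margin of 1.1 kcal/mol. With the class's median, -48.0 kcal/mol plus 3.9 kcal/mol, the estimate for this step, -44.1 kcal/mol, meets the computed value to the tenth; the nearer estimate is the class's.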